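We begin with what the forecaster could see: the structures, the bonds that change, the level and the medium, with no number from the calculation in view. We put the same drawing on the board: `C[N+:5](=[CH2:9])[N-:1]C(=O)C(F)(F)F.O=C[CH:7]=[CH2:6]>>C[N:5]1[CH2:9][CH2:6][C@H:7](C=O)[N:1]1C(=O)C(F)(F)F`. As drawn, from left to right, this step is a 1,3-dipolar cycloaddition of an azomethine imine to an alkene. Partner A is `[CH2:9]=[N+:5](C)[N-:1]C(=O)C(F)(F)F`, which bears N1, N5 and C9, and partner B is `[CH2:6]=[CH:7]C=O`, which bears C6 and C7. Two bonds form, C9-C6 and N1-C7. The trifluoroacetyl group stands on N1, the formyl group on C7 and the methyl group on N5. The product as drawn holds a five-membered ring.

Now let us follow the forecaster's line of thought slowly. The forecaster reasoned that the trifluoroacetyl group would drain the negative charge of the dipole and make N1 a poor nucleophile. The forecaster judged that partner B would be electron-poor as well, so neither partner should be a strong donor. The forecaster expected the best match between the filled alkene orbital and an accepting orbital on C9, with the larger lobe on C6. The forecaster concluded that C9-C6 should be the shorter of the two forming bonds, with N1-C7 trailing it. With both partners short of electrons, the orbital gap should be larger than in a well-matched pairing. The barrier should then stand above such well-matched cases and still be easy to cross. The forecaster judged that bonding would be only partly developed at the saddle point, and that the transition state would be central.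

Now we turn to the calculation. The setting, unless another is named: electronic energy, ωB97X-D/def2-TZVP//B3LYP-D3(BJ)/def2-SVP, the gas phase, with a barrier measured from the separated molecules. The first question on the board is how high the climb is. The calculation gives a 6.8 kcal/mol barrier above the separated molecules, in electronic energy at ωB97X-D/def2-TZVP//B3LYP-D3(BJ)/def2-SVP in the gas phase. The blind forecast of 12.5 kcal/mol for the barrier in electronic energy above the separated molecules at ωB97X-D/def2-TZVP//B3LYP-D3(BJ)/def2-SVP in the gas phase was 5.7 kcal/mol too high.

What does each partner pay to reach the saddle point? The electronic distortion energy of partner A at B3LYP-D3(BJ)/def2-SVP in the gas phase, 14.6 kcal/mol, is larger than that of partner B, 8.8 kcal/mol. Set against that stands an electronic interaction energy of -25.4 kcal/mol between the two distorted partners at the transition state at B3LYP-D3(BJ)/def2-SVP in the gas phase. Across the whole step we write down a reaction energy that comes to -42.1 kcal/mol between the separate, relaxed molecules of the two sides, in electronic energy at ωB97X-D/def2-TZVP//B3LYP-D3(BJ)/def2-SVP in the gas phase.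

Let us take the two forming bonds one at a time. The optimised structure has C9-C6 measuring 2.04 Å at the transition state. The forecast of 2.16 Å for C9-C6 was 0.12 Å too long, which counts as a hit. The other contact comes in with N1-C7 measuring 2.55 Å. The forecast of 2.40 Å for N1-C7 was 0.15 Å too short, which counts as a hit. For scale, we write beside them C9-C6 measuring 1.55 Å at the product end of the path and N1-C7 measuring 1.48 Å.

How far has the electronic reorganisation come at the saddle point? The bond orders are of Wiberg's kind, in the IAO basis and the charges are IAO charges, at B3LYP-D3(BJ)/def2-SVP. Partner A has given up 0.07 e of charge at the transition state, and partner B has taken up 0.07 e of charge at the transition state. By these charges, the forecaster's guess that donation would run mainly from the alkene to the dipole does not hold. On the board, the forming bonds carry a bond order of 0.47 for C9-C6 at the transition state and a bond order of 0.14 for N1-C7. C9-N5 and C6-C7, drawn double in the reactants, carry a bond order of 1.32 for C9-N5 and a bond order of 1.48 for C6-C7. C9-C6 stands at 47% of its change in bond order, and N1-C7 stands at 14% of its change in bond order. On average the two forming bonds stand at 30% of their change in bond order. As for the character of the saddle point, the blind forecast that the transition state would be central does not hold: the saddle point is early.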